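Student: How high is the barrier of this step, given that I keep meeting several different numbers for one saddle point?

Tutor: Let us go slowly, and start from the drawing: `CC(=O)[CH:5]=[N+:2]=[N-:3].CC(C)(C)C[C:8]#[CH:4]>>CC(=O)[C@@H:5]1[N:2]=[N:3][C:8](CC(C)(C)C)=[CH:4]1`. C5 carries an acetyl group and a hydrogen, and it is bonded to N2, which is bonded to the end nitrogen N3. On the other partner, C8 carries a neopentyl group and C4 carries a hydrogen. Two bonds form, C5-C4 and N3-C8. C5-N2 drops to a single bond, and C4-C8 drops from a triple to a double bond. The product is a five-membered ring.

The step drawn here, read from left to right, is a 1,3-dipolar cycloaddition of a diazo compound to an alkyne.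

Now look at it as someone with no computer would. The forecaster reasoned that the acetyl group would make the dipole less nucleophilic at carbon. It expected a slowed attack on a plain alkyl alkyne. The neopentyl group should offer no real electronic help. The forecaster reasoned that reaching the saddle point should cost somewhat more than for a bare diazoalkane. The forecaster argued that trading two pi bonds for two new sigma bonds should release energy. It expected the lost conjugation between the acetyl group and the diazo fragment to hold that release back.

Now to the numbers, and one convention first: unless the sentence names something else, read every energy as electronic energy at ωB97M-V/def2-TZVP on geometries from B3LYP-D3(BJ)/def2-SVP in the gas phase and every barrier as measured from the separated molecules. On that convention the calculation finds an 18.4 kcal/mol barrier in electronic energy above the separated molecules at ωB97M-V/def2-TZVP//B3LYP-D3(BJ)/def2-SVP in the gas phase. The blind forecast of 17.5 kcal/mol for the barrier in electronic energy above the separated molecules at ωB97M-V/def2-TZVP//B3LYP-D3(BJ)/def2-SVP in the gas phase proved 0.9 kcal/mol too low, which counts as a hit.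

That is one number of several, so let us walk through the kinds of energy. The next entry is a 19.2 kcal/mol barrier in electronic energy with zero-point energy above the separated molecules at ωB97M-V/def2-TZVP//B3LYP-D3(BJ)/def2-SVP in the gas phase. Then comes an 18.9 kcal/mol barrier in enthalpy above the separated molecules at ωB97M-V/def2-TZVP//B3LYP-D3(BJ)/def2-SVP in the gas phase. The step to free energy brings a 31.3 kcal/mol barrier in free energy (harmonic, 1 atm) above the separated molecules at ωB97M-V/def2-TZVP//B3LYP-D3(BJ)/def2-SVP in the gas phase. Treating the low modes differently brings a 32.5 kcal/mol barrier in free energy (low modes after Grimme, 1 atm) above the separated molecules at ωB97M-V/def2-TZVP//B3LYP-D3(BJ)/def2-SVP in the gas phase.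

The standard state of a free energy for dissolved molecules is the reference concentration at which each species is counted. With that reference changed, the calculation has a 29.4 kcal/mol barrier in free energy (harmonic, 1 M) above the separated molecules at ωB97M-V/def2-TZVP//B3LYP-D3(BJ)/def2-SVP in the gas phase. The same change with the other treatment of low modes brings a 30.6 kcal/mol barrier in free energy (low modes after Grimme, 1 M) above the separated molecules at ωB97M-V/def2-TZVP//B3LYP-D3(BJ)/def2-SVP in the gas phase.

Now keep the structures and vary the method: one set of structures, the saddle point and the minima on both sides as optimised at B3LYP-D3(BJ)/def2-SVP, gives a barrier in electronic energy above the separated molecules in the gas phase of 15.0 kcal/mol at B3LYP-D3(BJ)/def2-SVP, 16.9 kcal/mol at M06-2X/6-31G(d), 14.1 kcal/mol at PBE0-D3(BJ)/def2-SVP, 16.2 kcal/mol at PBE0-D3(BJ)/def2-TZVP and 18.4 kcal/mol at ωB97M-V/def2-TZVP. Each can be set against the geometry's own level. For the first comparison, going from B3LYP-D3(BJ)/def2-SVP to M06-2X/6-31G(d)//B3LYP-D3(BJ)/def2-SVP, in electronic energy in the gas phase, raises the barrier, counted from the separated molecules, by 1.9 kcal/mol. Going from B3LYP-D3(BJ)/def2-SVP to PBE0-D3(BJ)/def2-SVP//B3LYP-D3(BJ)/def2-SVP, in electronic energy in the gas phase, moves the barrier, counted from the separated molecules, by 0.9 kcal/mol: the two values count as about the same. Finally, going from B3LYP-D3(BJ)/def2-SVP to PBE0-D3(BJ)/def2-TZVP//B3LYP-D3(BJ)/def2-SVP, in electronic energy in the gas phase, raises the barrier, counted from the separated molecules, by 1.2 kcal/mol.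

Continuum solvent models come last, four of them.
The barrier, counted from the separated molecules, rises by 3.0 kcal/mol on the way from the gas phase into a conductor-like polarizable continuum model of acetonitrile, at B3LYP-D3(BJ)/def2-SVP, in electronic energy. The barrier, counted from the separated molecules, rises by 2.1 kcal/mol on the way from the gas phase into the SMD (solvation model based on density) continuum model of acetonitrile, at B3LYP-D3(BJ)/def2-SVP, in electronic energy. The barrier, counted from the separated molecules, rises by 1.6 kcal/mol on the way from the gas phase into a conductor-like polarizable continuum model of toluene, at B3LYP-D3(BJ)/def2-SVP, in electronic energy. The barrier, counted from the separated molecules, moves by 0.9 kcal/mol on the way from the gas phase into the SMD (solvation model based on density) continuum model of toluene, at B3LYP-D3(BJ)/def2-SVP, in electronic energy: the two values count as about the same.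

And where does the step lead? The path shows a -38.6 kcal/mol reaction energy in electronic energy between the minima at the two ends of the path at B3LYP-D3(BJ)/def2-SVP in the gas phase. Its ends also show a -42.7 kcal/mol reaction energy in electronic energy between the minima at the two ends of the path at ωB97M-V/def2-TZVP//B3LYP-D3(BJ)/def2-SVP in the gas phase. The two sides have a -48.6 kcal/mol reaction energy in electronic energy between the separate, relaxed molecules of the two sides at ωB97M-V/def2-TZVP//B3LYP-D3(BJ)/def2-SVP in the gas phase. The blind forecast of -38.0 kcal/mol for the reaction energy in electronic energy between the separate, relaxed molecules of the two sides at ωB97M-V/def2-TZVP//B3LYP-D3(BJ)/def2-SVP in the gas phase proved 10.6 kcal/mol too high.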